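Which bonds change in the rearrangement `c1ccc(O[C@@H:9]([C:2]#[CH:7])[O:5][CH:8]=[CH2:6])cc1>>c1ccc(O[CH:9]=[C:2]=[CH:7][CH2:6][CH:8]=[O:5])cc1`, and how high is its barrier?

In the reactant, C9 is a saturated carbon with four different groups: a hydrogen, the phenoxy group, the ethynyl group through C2, and the vinyloxy group through O5. Next to O5 stands C8, the inner vinyl carbon, and C6 is the methylene end of that double bond. Next to C9 on the other side stands C2, the inner alkyne carbon, and C7 is the terminal carbon of the triple bond, with its one hydrogen. Read along the skeleton, these atoms make an open chain C6, C8, O5, C9, C2, C7, with a double bond at one end, a triple bond at the other, and the single bond between O5 and C9 in the middle. The two ends of that chain are C6 and C7.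

The product as drawn tells what happens to this chain. C6 and C7 are now bonded, and O5 has left C9. C6 has become a methylene group between C7 and C8, and C8 with O5 is an aldehyde group. C9, C2 and C7 make up an allene, and the phenoxy group stays on C9. So one bond forms and one bond breaks, and four others change their order. At the saddle point the reacting atoms C6, C8, O5, C9, C2 and C7 form a ring of six atoms.

Energies are electronic, at B3LYP-D3(BJ)/def2-SVP; the barrier is counted from the minimum at the reactant end of the path; each number in a solvent rests on single points at the gas-phase geometries and is set against the gas phase; 0.5 kcal/mol or less counts as about the same.

The calculation finds a barrier of 26.6 kcal/mol in the gas phase for this step.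

The conductor-like model raises the barrier by 0.2 kcal/mol in acetonitrile and raises it by 0.1 kcal/mol in toluene: both count as about the same as in the gas phase.

SMD lowers the barrier by 0.3 kcal/mol in acetonitrile and lowers it by 0.6 kcal/mol in toluene: the first counts as about the same as in the gas phase.

The two continuum models part most for toluene: SMD gives a barrier 0.7 kcal/mol lower than the conductor-like model.

By charge is meant the IAO charge.

The labelled atoms are, as drawn, C9 with the phenoxy group on it, the alkyne carbons C2 and C7, the vinyl carbons C8 and C6, and the oxygen O5; at them C6-C7 forms, O5-C9 breaks, C8-O5 rises to a double bond, C9-C2 rises to a double bond, C6-C8 drops to a single bond, and C2-C7 drops from a triple to a double bond.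

The labelled atoms bear about as much charge, whatever its sign, at the transition state as at the reactant end of the path.

In every 100 steps computed alike whose labelled atoms bear about as much charge, signs aside, at the transition state, acetonitrile in the conductor-like model lowers the barrier in 51, raises it in 16 and leaves it about the same in 33: this step belongs to the 33 with about the same barrier; in SMD acetonitrile leaves this step's barrier about the same.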